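Two bonds have to be made in `Cl[C:8]1=[CH:2][CH:9]=[CH:3]CC1.COC(=O)[C:5]#[C:1]C(F)(F)F>>COC(=O)[C:5]1=[C:1](C(F)(F)F)[C@H:3]2CC[C@:8]1(Cl)[CH:2]=[CH:9]2`: C8-C5 and C3-C1. Read from the drawing, the ring of `Cl[C:8]1=[CH:2][CH:9]=[CH:3]CC1` carries chlorine on C8 and holds the double bonds C8-C2 and C9-C3, linked through C2-C9; its two remaining ring carbons are methylene groups. In `COC(=O)[C:5]#[C:1]C(F)(F)F`, C5 bears the ester group, C1 bears the trifluoromethyl group, and a triple bond joins the two. The chlorine-bearing carbon C8 thus bonds to the ester-bearing carbon C5, and C3 bonds to the carbon with the trifluoromethyl group. In the same step, C8-C2 drops to a single bond, C9-C3 drops to a single bond and C2-C9 rises to a double bond. C5-C1, triple in the alkyne, is double in the product. There, C8 and C3 are joined by three bridges of two carbons each: C5 and C1, C2 and C9, and the two methylene carbons.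

At the saddle point the reacting atoms form a ring of six atoms. That saddle point and the minima on both sides were optimised at B3LYP-D3(BJ)/def2-SVP in the gas phase, and every other level here is a single point on those structures. The step drawn here, read from left to right, is a Diels-Alder reaction with an alkyne as the dienophile. Turning an acyl group about its bond to the alkyne carbon can give more than one saddle point, and only one of them is given here, so its barrier is not shown to be the lowest; in a check of twelve reactions of ester and ketone alkynes (b3lyp-d3bj with def2-svp, three starts each, one group turned) two or three were found, the next about as high as the lowest on ten.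

What barrier does each level assign to this one saddle point? What reaction energy does each level give for the two sides? And how far does each single-point barrier lie from the value at the level of the optimisation? The single points are taken in this order: B3LYP/6-31G(d), B3LYP-D3(BJ)/6-31G(d), M06-2X/def2-TZVP.

For the energies that answer these questions, energies are given in electronic energy at B3LYP-D3(BJ)/def2-SVP in the gas phase and a barrier is counted from the separated molecules, unless something else is named. The optimisation level itself assigns the saddle point a barrier of 3.4 kcal/mol above the separated molecules, in electronic energy at B3LYP-D3(BJ)/def2-SVP in the gas phase. The first single point gives a barrier of 16.2 kcal/mol above the separated molecules, in electronic energy at B3LYP/6-31G(d)//B3LYP-D3(BJ)/def2-SVP in the gas phase. The second single point gives a barrier of 3.8 kcal/mol above the separated molecules, in electronic energy at B3LYP-D3(BJ)/6-31G(d)//B3LYP-D3(BJ)/def2-SVP in the gas phase. The third single point gives a barrier of 11.6 kcal/mol above the separated molecules, in electronic energy at M06-2X/def2-TZVP//B3LYP-D3(BJ)/def2-SVP in the gas phase.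

Now the reaction energies, for the same two sides. The optimisation level assigns a -58.8 kcal/mol reaction energy between the separate, relaxed molecules of the two sides, in electronic energy at B3LYP-D3(BJ)/def2-SVP in the gas phase. The first single point gives a -45.9 kcal/mol reaction energy between the separate, relaxed molecules of the two sides, in electronic energy at B3LYP/6-31G(d)//B3LYP-D3(BJ)/def2-SVP in the gas phase. The second single point gives a -58.3 kcal/mol reaction energy between the separate, relaxed molecules of the two sides, in electronic energy at B3LYP-D3(BJ)/6-31G(d)//B3LYP-D3(BJ)/def2-SVP in the gas phase. The third single point gives a -55.1 kcal/mol reaction energy between the separate, relaxed molecules of the two sides, in electronic energy at M06-2X/def2-TZVP//B3LYP-D3(BJ)/def2-SVP in the gas phase.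

That leaves the distance of each barrier from the optimisation level, in the same order. Set against B3LYP-D3(BJ)/def2-SVP, B3LYP/6-31G(d)//B3LYP-D3(BJ)/def2-SVP raises the barrier, counted from the separated molecules, by 12.8 kcal/mol; both barriers are in electronic energy in the gas phase. Set against B3LYP-D3(BJ)/def2-SVP, B3LYP-D3(BJ)/6-31G(d)//B3LYP-D3(BJ)/def2-SVP moves the barrier, counted from the separated molecules, by 0.4 kcal/mol: the two values count as about the same; both barriers are in electronic energy in the gas phase. Set against B3LYP-D3(BJ)/def2-SVP, M06-2X/def2-TZVP//B3LYP-D3(BJ)/def2-SVP raises the barrier, counted from the separated molecules, by 8.2 kcal/mol; both barriers are in electronic energy in the gas phase.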